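`FC(F)(F)OC[C:1]#[CH:5].Cl[B:6](Cl)[Cl:3]>>FC(F)(F)OC/[C:1](=[CH:5]/[Cl:3])[B:6](Cl)Cl`

`c1ccc(CC[C:1]#[CH:5])cc1.Cl[B:6](Cl)[Cl:3]>>Cl[B:6](Cl)/[C:1](CCc1ccccc1)=[CH:5]\[Cl:3]`

Taken from left to right as drawn, each of the two reactions is a haloboration of an alkyne, boron and the halogen adding to one side over four centres.

The single change between the two structures is one group: the trifluoromethoxy member carries a trifluoromethoxy group where the benzyl member carries a benzyl group. On the left-hand side of each reaction stand two molecules, a terminal alkyne and boron trichloride. The alkyne has its triple bond between C1 and C5, with a hydrogen on C5 and a methylene carbon on C1. Boron trichloride holds B6, and Cl3 is one of its three chlorine atoms. On the right-hand side of each reaction stands one molecule, an alkene with Cl3 on C5 and B6 on C1. Two bonds are new on the right-hand side, C1-B6 and C5-Cl3. One bond is gone, B6-Cl3. C1-C5 is drawn triple on the left-hand side and double on the right-hand side. On both sides of each reaction the changed group is attached to the methylene carbon: through its oxygen in the trifluoromethoxy member, through its own methylene carbon in the benzyl member. The group stands on no atom whose bonds change and next to none: one carbon lies between it and C1.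

A reaction energy is, for both members, the difference between the separate, relaxed molecules of the two sides, left-hand side subtracted from right-hand side; a difference of 1.0 kcal/mol or less is too close to call; above that, the lower reaction energy is the more negative or less positive one; only the kind of energy changes; level and medium stay B3LYP-D3(BJ)/def2-SVP and the gas phase; the structures of reactants and products were optimised once, at B3LYP-D3(BJ)/def2-SVP, and their harmonic frequencies come from that level too; each free energy is that of ideal gases at 1 atm and 298.15 K; two molecules end as one in both reactions: translation and rotation are given up for vibration, a loss of entropy that the free energy counts and the electronic energy does not.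

In electronic energy the trifluoromethoxy member shows a reaction energy of -23.1 kcal/mol, the benzyl member one of -20.9 kcal/mol; the difference comes to 2.2 kcal/mol, and the lower value belongs to the trifluoromethoxy member.

The trifluoromethoxy member has a reaction energy of -9.0 kcal/mol in free energy, the benzyl member one of -6.9 kcal/mol: the trifluoromethoxy member is lower in reaction energy by 2.1 kcal/mol.

The difference, the benzyl member's reaction energy less the trifluoromethoxy member's, is itself a reaction energy: that of a formal exchange, the benzyl member's reaction run forwards and the trifluoromethoxy member's run backwards.

The step from electronic energy to free energy changes the reaction energy of the trifluoromethoxy member by +14.1 kcal/mol and that of the benzyl member by +14.0 kcal/mol; the difference between the two changes by 0.1 kcal/mol, from +2.2 kcal/mol to +2.1 kcal/mol.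

From 61 reactions of this class 52 pairs were formed and counted: this change of the kind of energy shifts a reaction energy by 14.0 kcal/mol and the difference within a pair by 0.4 kcal/mol, median sizes; in eight pairs out of ten the difference changes by at most 0.8 kcal/mol; 28 pairs can be ranked in electronic energy, and in free energy the ranking is unchanged in 25, reversed in none and lost, as too close, in 3; this pair was itself counted for the class.

For a pair of the class that was not counted, take the difference in free energy to be its value in electronic energy: within 0.8 kcal/mol of that value eight times out of ten; the ranking is kept in 25 of 28 ranked pairs; one reaction energy alone shifts by 14.0 kcal/mol in the median, at least double the 0.4 kcal/mol of a difference; the accuracy of the harmonic treatment is not what these counts test.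

The rule, applied to this pair, misses by 0.1 kcal/mol, within the 0.8 kcal/mol allowed; and the trifluoromethoxy member keeps the lower reaction energy from electronic energy to free energy.

How often such an estimate holds was counted on some computed cases of the class; for further cases it may hold less often.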